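`CCC[n:9]1[n:1][n:2][c:4](C)[n:5]1`

A propyl group sits on N9 and a methyl group on C4 in the reaction as drawn, `CCC[n:9]1[n:1][n:2][c:4](C)[n:5]1>>CCC[N-:9][N+:5]#[C:4]C.[N:1]#[N:2]`. As drawn, from left to right, this step is a loss of dinitrogen from a 2,5-disubstituted tetrazole to a nitrile imine.

The reactant, `CCC[n:9]1[n:1][n:2][c:4](C)[n:5]1`, is a five-membered ring of four nitrogens and one carbon, and the ring runs N9, N1, N2, C4, N5 and back to N9. N9 is the one ring nitrogen with a substituent, and the propyl group reaches it through its methylene end. C4, the lone ring carbon, holds the methyl group and has N2 and N5 as its ring neighbours. N1, N2 and N5 bear no substituent. The pair N1 and N2 lies between the two substituted ring atoms on one side, and N5 lies between them on the other.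

Two bonds break, and both are ring bonds: C4-N2 breaks and N9-N1 breaks. No bond forms in this step, and one molecule gives two. N1 and N2 depart as dinitrogen, `[N:1]#[N:2]`, with a triple bond joining the two atoms. The other product, `CCC[N-:9][N+:5]#[C:4]C`, is an open chain of N9, N5 and C4 in which C4 and N5 share a triple bond. N5 now bears a formal positive charge, N9 bears a formal negative charge beside its propyl group, and C4 bears the methyl group.

On geometries from B3LYP-D3(BJ)/def2-SVP throughout: electronic energies in the gas phase, with barriers from the minimum at the reactant end of the path. At B3LYP-D3(BJ)/def2-SVP this step's barrier is 44.8 kcal/mol, at ωB97M-V/def2-TZVP 51.8 kcal/mol: a move by +7.0 kcal/mol. Eight of ten of the 40 steps of its class computed alike show a move between +7.2 kcal/mol and +7.8 kcal/mol, with a median of +7.5 kcal/mol: this step lies under the lower end of that span. The barrier at B3LYP-D3(BJ)/def2-SVP with the class's median added came within 0.3 kcal/mol of the barrier at ωB97M-V/def2-TZVP in eight of ten or more of these steps: allow for as much on a next step of the class. For this step the sum did not come within the allowance: 52.3 kcal/mol, 0.5 kcal/mol from its barrier at ωB97M-V/def2-TZVP.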